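Question: for the oxygen transfer from `CC(=O)OO` to `O=C1CCCC=C1Cl`, what does "the barrier" of the one saddle point amount to, and how does the figure depend on how it is quoted?

Answer. The bonds come from the labelled reaction `O=C1CCC[CH:1]=[C:6]1Cl.C[C:10](=[O:5])[O:9][OH:7]>>O=C1CCC[C@H:1]2[C@:6]1(Cl)[O:7]2.C[C:10]([OH:5])=[O:9]`. C1-O7 forms and C6-O7 forms, and a three-membered ring with one oxygen atom closes on the ring carbons. O7-O9 breaks and O7-H7 breaks, while H7-O5 forms, and the hydrogen atom ends on the former carbonyl oxygen of the peracid. C1-C6 and C10-O5 drop to single bonds, and C10-O9 rises to a double bond. The products are `O=C1CCC[C@@H]2O[C@]12Cl` and `CC(=O)O`. All of this belongs to one saddle point, and three things remain open. From which starting point is the height counted? What does each level of theory give for the same structures? What does a surrounding medium do?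

A convention is needed at this point: barriers are counted from the separated molecules; unless something else is named they are given in electronic energy, in the gas phase, at ωB97M-V/def2-TZVP//B3LYP-D3(BJ)/def2-SVP. In that convention the calculation gives a 27.9 kcal/mol barrier in electronic energy above the separated molecules at ωB97M-V/def2-TZVP//B3LYP-D3(BJ)/def2-SVP in the gas phase.

Now the starting point of the count. The two molecules can meet in a complex on the way to the saddle point, and the same saddle point then stands as a 32.5 kcal/mol barrier in electronic energy above the complex of the two partners at ωB97M-V/def2-TZVP//B3LYP-D3(BJ)/def2-SVP in the gas phase. At the level of the geometry, counted from the complex of the two partners the barrier in electronic energy at B3LYP-D3(BJ)/def2-SVP in the gas phase is 7.8 kcal/mol higher than counted from the separated molecules. The depth of the complex is no sharp number here: in a double-zeta basis close partners borrow each other's basis functions, and that lowers both the complex and the transition state by a few kcal/mol against the separated molecules.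

Next the level of theory. Computed side by side, keeping the structures of the saddle point and of the minima on both sides as B3LYP-D3(BJ)/def2-SVP gave them, the barrier in electronic energy above the separated molecules in the gas phase is 14.5 kcal/mol at B3LYP-D3(BJ)/def2-SVP, 17.3 kcal/mol at B3LYP-D3(BJ)/def2-TZVP, 18.3 kcal/mol at PBE0-D3(BJ)/def2-SVP, 20.7 kcal/mol at PBE0-D3(BJ)/def2-TZVP and 27.9 kcal/mol at ωB97M-V/def2-TZVP. Against the level of the geometry, going from B3LYP-D3(BJ)/def2-SVP to B3LYP-D3(BJ)/def2-TZVP//B3LYP-D3(BJ)/def2-SVP, in electronic energy in the gas phase, raises the barrier, counted from the separated molecules, by 2.8 kcal/mol. With the other functional, going from B3LYP-D3(BJ)/def2-SVP to PBE0-D3(BJ)/def2-SVP//B3LYP-D3(BJ)/def2-SVP, in electronic energy in the gas phase, raises the barrier, counted from the separated molecules, by 3.9 kcal/mol, and going from B3LYP-D3(BJ)/def2-SVP to PBE0-D3(BJ)/def2-TZVP//B3LYP-D3(BJ)/def2-SVP, in electronic energy in the gas phase, raises the barrier, counted from the separated molecules, by 6.2 kcal/mol.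

The medium comes at the end. For acetonitrile, going from the gas phase to a conductor-like polarizable continuum model of acetonitrile at B3LYP-D3(BJ)/def2-SVP, in electronic energy, raises the barrier, counted from the separated molecules, by 1.4 kcal/mol, whereas going from the gas phase to the SMD (solvation model based on density) continuum model of acetonitrile at B3LYP-D3(BJ)/def2-SVP, in electronic energy, raises the barrier, counted from the separated molecules, by 2.3 kcal/mol. For toluene, going from the gas phase to a conductor-like polarizable continuum model of toluene at B3LYP-D3(BJ)/def2-SVP, in electronic energy, moves the barrier, counted from the separated molecules, by 0.8 kcal/mol, which counts as about the same. In the second description of that solvent, going from the gas phase to the SMD (solvation model based on density) continuum model of toluene at B3LYP-D3(BJ)/def2-SVP, in electronic energy, raises the barrier, counted from the separated molecules, by 1.9 kcal/mol.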